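On seeing `c12c(c(ccn1)NCC[C@H](C)[N:6](CCC[CH2:4][Br:2])Cc1ccc(s1)-c1ccc(F)cc1)ccc(Cl)c2>>c1(Cl)cc2c(c(NCC[C@H](C)[N+:6]3([CH2:4]CCC3)Cc3ccc(-c4ccc(F)cc4)s3)ccn2)cc1.[Br-:2]`, the forecaster thought of the cost of separating charge. What happens here is a displacement of bromide by an amine of the same chain, which closes a ring. N6-C4 forms and C4-Br2 breaks. The product carries a five-membered ring with a positively charged nitrogen, beside a bromide ion.

How high should the barrier be? The forecaster reasoned that nothing around the molecule would shield the developing charges, and that this separation should be costly. The forecaster judged bromide a good leaving group and C4 an unhindered primary carbon. It thought N6 would be an electron-rich nucleophile. Its two large substituents should hinder it slightly, though their polarisability should help the charge-separated structure. The tether would bend the nitrogen, carbon and bromine atoms from a straight line at some cost. The forecaster reasoned that a ring closure would avoid the entropy cost of bringing two molecules together. The forecaster thought nearby polarised hydrogens might offer the departing bromide some further help, at a cost in freedom of motion.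

How stretched should the two changing bonds be at the saddle point? The forecaster pictured a late and strongly polarised structure. It expected C4-Br2 to be much stretched and N6-C4 to be advanced but longer than in the product.

What does the calculation say of the barrier? Structures and energies were obtained with OrbMol v2, a neural network potential. Counting starts at the minimum on the reactant side, in gas-phase free energy (low modes after Grimme, 1 atm and 298 K), save where noted. The reactant faces a 27.7 kcal/mol barrier. The blind guess of 21.0 kcal/mol for the barrier proved 6.7 kcal/mol too low. For the step as a whole, the calculation shows a reaction energy of 1.7 kcal/mol from the first minimum to the last, the products staying together as an ion pair. The barrier comes from a single initial conformer.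

How far have the two bonds changed at the transition state? Bond orders are Wiberg's, computed with GFN2-xTB. The calculation gives a bond order of 0.35 for N6-C4 at the transition state beside a bond order of 0.53 for C4-Br2.

Now the carbon-bromine bond. The optimised structures have C4-Br2 measuring 1.95 Å at the path's start and C4-Br2 at 2.53 Å at the saddle. The forecast of 2.52 Å for C4-Br2 proved 0.01 Å too short.

Now the nitrogen-carbon bond. The computed geometries have N6-C4 of length 1.51 Å at the path's product end and N6-C4 at 2.00 Å at the saddle. The forecast of 2.05 Å for N6-C4 came out 0.05 Å too long. The potential mimics ωB97M-V/def2-TZVPD. The reaction energy is uphill only because nothing solvates the ions in the gas phase: in a polar solvent such a ring closure runs downhill, to the ammonium salt.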